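In `CN(C)C(=O)[CH:5]=[N+:2]=[N-:9]` the carbon C5 carries one hydrogen and the carbonyl carbon of a dimethylamide group, and it is joined to N2, which bears the formal positive charge; N9, at the end of the chain, bears the formal negative charge. In `FC(F)(F)[C:8]#[CH:1]` the triple bond C1-C8 has a hydrogen on C1 and a trifluoromethyl group on C8. The product `CN(C)C(=O)[C@@H:5]1[N:2]=[N:9][C:8](C(F)(F)F)=[CH:1]1` shows which ends have met. The bond C5-C1 forms and the bond N9-C8 forms, so the carbon with the amide is joined to the unsubstituted alkyne carbon, and the terminal nitrogen to the carbon with the trifluoromethyl group. In the drawn structures C5-N2 drops to a single bond, and C1-C8, drawn triple in the alkyne, is drawn double in the product. At the saddle point the reacting atoms C5, N2, N9, C8 and C1 form a ring of five atoms, and the amide carbonyl group is s-trans to the reacting C5-N2 double bond. The saddle point and the minima on both sides were optimised at B3LYP-D3(BJ)/def2-SVP in the gas phase; every other level enters as a single point on those structures. How high is the barrier of this step, and how far does the number differ from one level to another? How does the reaction energy differ? On the convention, barriers are counted from the separated molecules; unless something else is named they are given in electronic energy, in the gas phase, at B3LYP-D3(BJ)/def2-SVP. For the climb to the saddle point, with the saddle point and the minima on both sides kept as optimised at B3LYP-D3(BJ)/def2-SVP, the barrier in electronic energy above the separated molecules in the gas phase comes to 11.2 kcal/mol at B3LYP-D3(BJ)/def2-SVP, 17.9 kcal/mol at B3LYP/def2-SVP, 9.4 kcal/mol at B3LYP-D3(BJ)/6-31G(d), 17.1 kcal/mol at M06-2X/def2-TZVP, 10.4 kcal/mol at PBE0-D3(BJ)/def2-SVP and 14.9 kcal/mol at ωB97X-D/def2-SVP.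

Next come the reaction energies. The geometry's own level has a reaction energy of -53.4 kcal/mol in electronic energy between the separate, relaxed molecules of the two sides at B3LYP-D3(BJ)/def2-SVP in the gas phase. With the dispersion term left out, the result is a reaction energy of -47.4 kcal/mol in electronic energy between the separate, relaxed molecules of the two sides at B3LYP/def2-SVP//B3LYP-D3(BJ)/def2-SVP in the gas phase. The other basis set brings a reaction energy of -56.6 kcal/mol in electronic energy between the separate, relaxed molecules of the two sides at B3LYP-D3(BJ)/6-31G(d)//B3LYP-D3(BJ)/def2-SVP in the gas phase. The calculation gives a reaction energy of -49.8 kcal/mol in electronic energy between the separate, relaxed molecules of the two sides at M06-2X/def2-TZVP//B3LYP-D3(BJ)/def2-SVP in the gas phase. Computed next is a reaction energy of -62.0 kcal/mol in electronic energy between the separate, relaxed molecules of the two sides at PBE0-D3(BJ)/def2-SVP//B3LYP-D3(BJ)/def2-SVP in the gas phase. The remaining single point has a reaction energy of -59.1 kcal/mol in electronic energy between the separate, relaxed molecules of the two sides at ωB97X-D/def2-SVP//B3LYP-D3(BJ)/def2-SVP in the gas phase.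

The shifts of the barrier against the geometry's own level come in the same order. As for dispersion, at B3LYP-D3(BJ)/def2-SVP, in electronic energy, the D3(BJ) dispersion term lowers the barrier, counted from the separated molecules, by 6.7 kcal/mol. For the other basis set, in electronic energy in the gas phase, the change from B3LYP-D3(BJ)/def2-SVP to B3LYP-D3(BJ)/6-31G(d)//B3LYP-D3(BJ)/def2-SVP lowers the barrier, counted from the separated molecules, by 1.8 kcal/mol. In electronic energy in the gas phase, the change from B3LYP-D3(BJ)/def2-SVP to M06-2X/def2-TZVP//B3LYP-D3(BJ)/def2-SVP raises the barrier, counted from the separated molecules, by 5.9 kcal/mol. In electronic energy in the gas phase, the change from B3LYP-D3(BJ)/def2-SVP to PBE0-D3(BJ)/def2-SVP//B3LYP-D3(BJ)/def2-SVP moves the barrier, counted from the separated molecules, by 0.7 kcal/mol, which counts as about the same. In electronic energy in the gas phase, the change from B3LYP-D3(BJ)/def2-SVP to ωB97X-D/def2-SVP//B3LYP-D3(BJ)/def2-SVP raises the barrier, counted from the separated molecules, by 3.7 kcal/mol.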